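Here is the step, `O=c1o[cH:2][cH:6][cH:4][cH:1]1.CCO[C:9](C)=[CH2:5]>>CCO[C@@:9]1(C)[C@H:2]2OC(=O)[C@H:1]([CH:4]=[CH:6]2)[CH2:5]1`, and the bonds you have to make in it are C1-C5 and C2-C9. The step drawn here, read from left to right, is a Diels-Alder reaction of a 2-pyrone with an alkene. What are you looking at on the left? The first molecule is a six-membered ring with one ring oxygen and a carbonyl carbon next to it. C2 is bonded to that ring oxygen, C1 is bonded to the carbonyl carbon, and C6 and C4 link C2 to C1 along the other side of the ring. The second molecule is an alkene: C5 is a methylene end, and C9 bears a methyl group and an ethoxy group. And on the right? You find one molecule, a bicyclic lactone with C1 and C2 as its bridgeheads. Three two-atom bridges join them: the carbonyl carbon with the ring oxygen, C4 with C6, and C5 with C9. As drawn, C1, C2 and C9 are stereocentres of the product. What has to break? No pair of bonded atoms comes apart. C5-C9 drops to a single bond. In the old ring, C1-C4 drops to a single bond, C6-C2 drops to a single bond, and C4-C6 rises to a double bond. Electronic energies in the gas phase are used throughout; by reaction energy is meant the difference between the separate, relaxed molecules of the two sides; both levels are run on one set of geometries, from B3LYP-D3(BJ)/def2-SVP. The reaction energy of this step is -20.2 kcal/mol at M06-2X/def2-TZVP, -24.1 kcal/mol at ωB97M-V/def2-TZVP: the reaction energy shifts by -3.9 kcal/mol. Among the 317 steps counted for this class, the shift has a median of -4.1 kcal/mol, eight of ten from -4.7 kcal/mol to -3.5 kcal/mol; this step is among those counted and lies inside that span. On a further step of the class, the class's rule gives that step's reaction energy at ωB97M-V/def2-TZVP as the one at M06-2X/def2-TZVP less 4.1 kcal/mol, usually to within 0.6 kcal/mol, that span's farthest reach from its median; the margin tells how well the one level can stand in for the other in this class, not how accurate either is. On this step: -20.2 kcal/mol less 4.1 kcal/mol gives -24.3 kcal/mol, against -24.1 kcal/mol at ωB97M-V/def2-TZVP, 0.2 kcal/mol away, inside the margin.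

How often such an estimate holds was counted on some computed cases of the class; for further cases it may hold less often.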